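The benzyl member is `Cl[B:3](Cl)[CH2:7]/[CH:8]=[CH:6]/Cc1ccccc1>>Cl[B:3](Cl)[C@H:6](Cc1ccccc1)[CH:8]=[CH2:7]`, and the trimethylsilyl member is `C[Si](C)(C)/[CH:6]=[CH:8]/[CH2:7][B:3](Cl)Cl>>C[Si](C)(C)[C@H:6]([CH:8]=[CH2:7])[B:3](Cl)Cl`.

The two reactions shown share their class: either one, taken from left to right as drawn, is a 1,3-borotropic shift of an allylboron compound.

The single change between the two reactions is the group on C6: a benzyl group in the benzyl member, a trimethylsilyl group in the trimethylsilyl member. On the left-hand side of each reaction, B3, carrying two chlorine atoms, is bonded to the methylene carbon C7; C7 is bonded to C8, and C8 is double-bonded to C6, which carries one hydrogen and the varied group. On the right-hand side, B3 with its two chlorine atoms is bonded to C6, and C6 also carries a vinyl group made up of C8 and the terminal methylene carbon C7. The bond B3-C6 is new on the right-hand side, and the bond B3-C7 is gone. C7-C8 rises to a double bond, and C8-C6 drops to a single bond. The varied group stands on C6 on both sides, an atom whose bonds change: on the left-hand side, C6 is the alkene carbon two bonds from C7; on the right-hand side, it is the carbon bearing B3. In the trimethylsilyl member, silicon is bonded directly to C6. In the benzyl member, a methylene carbon is bonded to C6, and that carbon carries the phenyl ring.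

Lower means more negative or less positive, and a lower member is named only where the two differ by more than 1.0 kcal/mol; for both members the reaction energy is taken between the reactant and the product, each at its lowest located minimum, right-hand side less left-hand side; structures are not part of the comparison: reactants and products are the gas-phase ones in both media; only the medium changes; the reaction energies stay electronic and at B3LYP-D3(BJ)/def2-SVP.

In the gas phase, 1.9 kcal/mol is computed as the reaction energy of the benzyl member, -5.6 kcal/mol as that of the trimethylsilyl member, so that the trimethylsilyl member lies 7.5 kcal/mol lower.

For the reaction energy in a conductor-like polarizable continuum model of toluene the calculation returns 2.1 kcal/mol for the benzyl member and -5.8 kcal/mol for the trimethylsilyl member; the two differ by 7.9 kcal/mol, with the trimethylsilyl member the lower.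

Subtracting the benzyl member's reaction energy from the trimethylsilyl member's gives the energy of a formal exchange: the trimethylsilyl member's reaction forwards, the benzyl member's backwards.

The shifts from the gas phase to the conductor-like model of toluene are +0.2 kcal/mol (the benzyl member) and -0.2 kcal/mol (the trimethylsilyl member); that takes the difference from -7.5 kcal/mol to -7.9 kcal/mol: a change of 0.4 kcal/mol.

For this class the count runs over 88 pairs, which draw on 89 reactions: this change of medium shifts a reaction energy by 0.2 kcal/mol and the difference within a pair by 0.2 kcal/mol, median sizes; in eight pairs out of ten the difference changes by at most 0.4 kcal/mol; of 69 pairs with a lower member in the gas phase, that member is still the lower in the conductor-like model of toluene in 69, the other one in none, and the call is too close in none; this pair is part of that count.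

On a further pair from this class, carry the difference in the gas phase over unchanged; eight times out of ten the difference in the conductor-like model of toluene lies within 0.4 kcal/mol of that; in 69 of the 69 ranked pairs the lower member stays the same; for a single reaction energy the median shift, 0.2 kcal/mol, is not above the 0.2 kcal/mol by which a difference changes; the accuracy of the continuum model is not what these counts test.

Carried over unchanged, this pair's difference would be off by 0.4 kcal/mol, within the 0.4 kcal/mol allowed; and the trimethylsilyl member keeps the lower reaction energy from the gas phase to the conductor-like model of toluene.

How often such an estimate holds was counted on some computed cases of the class; for further cases it may hold less often.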